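The drawn reaction `O=[C:6]1[CH2:3][C@@H:8](c2ccccc2Cl)[O:2]1>>O=[C:6]=[CH2:3].Clc1ccccc1[CH:8]=[O:2]` places an exocyclic carbonyl oxygen on C6, two hydrogen atoms on C3, and a hydrogen atom and an ortho-chlorophenyl group on C8.

As drawn, from left to right, this step is a [2+2] cycloreversion of a beta-lactone to a ketene and a carbonyl compound.

The reactant `O=[C:6]1[CH2:3][C@@H:8](c2ccccc2Cl)[O:2]1` is a beta-lactone, and its four-membered ring runs through O2, C6, C3 and C8. C6 is the carbonyl carbon of the lactone, bonded to the ring oxygen O2 and to the methylene carbon C3. C3 links C6 to C8, and it carries no substituent beyond its two hydrogen atoms. C8 closes the ring through O2 and is the one stereocentre as drawn, with four different neighbours: O2, C3, a hydrogen atom and the aryl carbon. The chlorine atom stands on the arene carbon adjacent to the carbon attached to C8, and no bond of the arene appears among the changes. No atom on either side carries a formal charge.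

Two ring bonds break: C3-C8, between two carbon atoms, and O2-C6, between the ring oxygen and the carbonyl carbon. These two bonds share no atom, so the ring separates into two fragments of two ring atoms each, C3 with C6 and C8 with O2. The remaining two ring bonds survive: C3-C6 rises to a double bond, and C8-O2 rises to a double bond. One molecule thus gives two, the ketene `[CH2:3]=[C:6]=O` and the aldehyde `[O:2]=[CH:8]c1ccccc1Cl`. In the ketene, C6 bears two double bonds, one to C3 and one to the carbonyl oxygen. In the aldehyde, C8 bears a double bond to O2, and the stereocentre is gone.

Both barriers count from the reactant at its lowest located minimum, at B3LYP-D3(BJ)/def2-SVP, with geometries and harmonic frequencies of that level, as an ideal gas at 298.15 K and 1 atm; in this class one molecule passes through the saddle point. The Gibbs free energy of activation is the electronic barrier plus the changes in zero-point energy and thermal enthalpy, plus the entropy term, which is minus the temperature times the change in entropy. A correction of -3.4 kcal/mol leads from 48.0 kcal/mol in electronic energy to 44.6 kcal/mol in free energy. The entropy term alone comes to -0.9 kcal/mol: a single molecule keeps its translation and nearly all its rotation on the way to the saddle point. Four in five of 166 counted reactions of the class show a correction from -4.2 kcal/mol to -2.7 kcal/mol, median -3.4 kcal/mol; here it lies inside that range. Among these reactions a correction of -3.4 kcal/mol brought the electronic barrier to the one in free energy, within a margin of 0.8 kcal/mol, in at least four cases in five. Here: 48.0 kcal/mol less 3.4 kcal/mol leaves 44.6 kcal/mol, against 44.6 kcal/mol computed: 0.0 kcal/mol apart, inside the margin. With the geometries unchanged, a better level, ωB97M-V/def2-TZVP, gives this step an electronic barrier of 55.4 kcal/mol.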